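In the conversion of `O[c:7]1[cH:3][cH:9][cH:1]o1` into `O[C:7]12[CH:3]=[CH:9][CH:1]1O2` one bond is made: C7-C1 forms, joining the two ring carbons that flank the ring oxygen of the reactant. With labels the change is written `O[c:7]1o[cH:1][cH:9][cH:3]1>>O[C:7]12O[CH:1]1[CH:9]=[CH:3]2`. No bond is marked as breaking. The drawn structures show the remaining changes along the carbon chain: C7-C3 drops to a single bond, C3-C9 rises to a double bond, and C1-C9 drops to a single bond. In the reactant C7 carries the hydroxyl group and is tied to C1 only through the carbon chain and through the ring oxygen. In the product C7, C1 and that oxygen make up a ring of three atoms, fused along the new bond to a ring of four carbons, C7, C1, C9 and C3. Which other reactions change the same bonds, and what do they tell about this one before its own saddle point is located?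

What makes these reactions one class: C7-C1 forms, and C7-C3 and C3-C9 and C1-C9 change their bond order; one reactant molecule; the RGD1 data set, computed anew at B3LYP-D3(BJ)/def2-SVP. Nothing else is shared by rule. The numbers of the class are counted over the 39 reactions of this class from the RGD1 data set that we have computed anew, each with a path of our own that joins its two ends.

The geometry comes before the energies, and the question is how close C7 and C1 stand to one another at the saddle point. Among the transition states counted above, the short end of the spread is marked by a 10th-percentile C7-C1 length of 1.82 Å at the transition states of the class. For the present case, the class card's estimate of 1.86 Å for C7-C1 at the transition state, made without this reaction, came out 0.02 Å too short. The optimised saddle point itself has C7-C1 at 1.88 Å at the transition state, and C7, C1 and the ring oxygen there form a ring of three atoms. As to its position along the path, the transition state is central.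

How high is the climb to such a geometry? On conventions, the level is ωB97M-V/def2-TZVP//B3LYP-D3(BJ)/def2-SVP in the gas phase and the energies are given in electronic energy, unless something else is named; a barrier is counted from the minimum at the reactant end of the path. The anchor for the energy is a median barrier of the class of 86.2 kcal/mol in electronic energy above the minimum at the reactant end of the path. The spread around it is bounded by a 10th-percentile barrier of the class of 75.5 kcal/mol and by a 90th-percentile barrier of the class of 91.3 kcal/mol. The median is a number of the collection and is not this reaction's barrier. It is accompanied by a median reaction energy of the class of 57.2 kcal/mol in electronic energy.

How does such a number serve for one particular reaction? In the case at hand, the class card's estimate of 86.1 kcal/mol for the barrier in electronic energy above the minimum at the reactant end of the path at ωB97M-V/def2-TZVP//B3LYP-D3(BJ)/def2-SVP in the gas phase, made without this reaction, came out 6.8 kcal/mol too low. This figure is an estimate and not a calculation of this reaction. How reliable is the procedure over the collection it is drawn from? A test on the card itself yields a mean absolute error of 5.7 kcal/mol for the card's own estimate of the barrier in electronic energy (the median of the other members), each member left out in turn. In the same test, for 23% of the members the left-out estimate lies within two kcal/mol of the calculated barrier.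

There remain the reaction's own energies. Between reactant and bicyclic product the calculation finds a reaction energy of 65.1 kcal/mol in electronic energy between the minima at the two ends of the path at ωB97M-V/def2-TZVP//B3LYP-D3(BJ)/def2-SVP in the gas phase. The closure of the new bond passes over a barrier of 92.9 kcal/mol in electronic energy above the minimum at the reactant end of the path at ωB97M-V/def2-TZVP//B3LYP-D3(BJ)/def2-SVP in the gas phase.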